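`CC[C:6](CC(F)(F)F)([CH2:1]C)[S@@:9](C)=[O:2]>>CC/[C:6](CC(F)(F)F)=[CH:1]/C.C[S:9][OH:2]`

`CC[C:6](CCC#N)([CH2:1]C)[S@@:9](C)=[O:2]>>CC/[C:6](CCC#N)=[CH:1]/C.C[S:9][OH:2]`

Each of the two reactions drawn here, read from left to right, is a sulfoxide syn elimination.

Same core in both reactions: the sulfoxide sulfur S9 carries a methyl group and the oxygen O2, and it is bonded to C6. C6 has no hydrogen on it. Besides S9, it carries an ethyl group whose methylene carbon is C1, a second ethyl group that stays out of the bond changes, and a side chain that starts with a methylene. Note the atoms: H1 is one of the hydrogens on C1.

For both members the bond changes are identical. H1-C1 breaks, H1-O2 forms, C6-S9 breaks, S9-O2 drops to a single bond, and C1-C6 rises to a double bond.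

The one change sits at the end of that side chain. The trifluoromethyl member has a trifluoromethyl group on the methylene, and the cyanomethyl member has a cyanomethyl group there, which is a second methylene carrying a cyano group. Neither group is on a reacting atom: a methylene stands between it and C6.

Products: each member gives an alkene with its double bond between C1 and C6, where C1 carries the methyl group and C6 the remaining ethyl group and the side chain. The second product is the same for both: a sulfur carrying a methyl group and O2, with the former H1 now on O2.

No lower barrier is named where the two lie within 1.0 kcal/mol; the numbers compared are electronic energies in the gas phase; for either member a barrier is the height above the reactant at its lowest located minimum; one set of geometries, from B3LYP-D3(BJ)/def2-SVP, serves both levels.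

For the trifluoromethyl member the barrier at M06-2X/def2-TZVP is 31.7 kcal/mol, for the cyanomethyl member it is 33.5 kcal/mol, a gap of 1.8 kcal/mol with the trifluoromethyl member as the lower.

At ωB97M-V/def2-TZVP, the trifluoromethyl member has a barrier of 33.0 kcal/mol and the cyanomethyl member one of 34.6 kcal/mol; the trifluoromethyl member's is the lower by 1.6 kcal/mol.

Going from M06-2X/def2-TZVP to ωB97M-V/def2-TZVP, the barrier of the trifluoromethyl member moves by +1.3 kcal/mol, that of the cyanomethyl member by +1.1 kcal/mol; the gap, the cyanomethyl member's barrier less the trifluoromethyl member's, goes from +1.8 kcal/mol to +1.6 kcal/mol: a move of 0.2 kcal/mol.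

With 71 pairs of 85 reactions of this class counted, the median size of a barrier's move is 1.5 kcal/mol, that of a gap's move 0.2 kcal/mol; 0.4 kcal/mol or less is the move of eight gaps in ten; 45 of the pairs have a gap that is called at M06-2X/def2-TZVP: at ωB97M-V/def2-TZVP the order is kept in 43 of these, turned round in none and too close to call in 2; the class's count takes in this pair too.

Turning to a further pair of the class, carry the gap over from M06-2X/def2-TZVP to ωB97M-V/def2-TZVP unchanged and allow 0.4 kcal/mol, which covers eight cases of ten; against a gap's 0.2 kcal/mol, a barrier's own median move is 1.5 kcal/mol: twice as much or more; these numbers leave aside how near either level comes to the truth.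

Here the gap moves by 0.2 kcal/mol, which is within the allowance of 0.4 kcal/mol; the pair's order holds: the trifluoromethyl member has the lower barrier at M06-2X/def2-TZVP and at ωB97M-V/def2-TZVP.

How often such an estimate holds was counted on some computed cases of the class; for further cases it may hold less often.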